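Trust only the drawing at this stage: `CC(=O)[C:2]1=[CH:4][C@H:10]2[C:3](=O)[O:11][C@:1]1(C(F)(F)F)[CH:5]=[CH:9]2>>O=[C:3]=[O:11].CC(=O)[c:2]1[c:1](C(F)(F)F)[cH:5][cH:9][cH:10][cH:4]1`. C1 carries the trifluoromethyl group and the ring oxygen O11, and its neighbour C2 carries the acetyl group. C10 carries one hydrogen and the carbonyl carbon C3, which is joined to O11. C2 is double-bonded to C4, and C5 to C9. C4 and C9 both sit on C10, and C5 sits on C1. As drawn, from left to right, this step is a retro-Diels-Alder loss of carbon dioxide from the bicyclic adduct of a 2-pyrone and an alkyne. The drawn bonds that break are C10-C3 and C1-O11. C3 and O11 leave as carbon dioxide, and what stays behind is a benzene ring with the acetyl group and the trifluoromethyl group on neighbouring carbons.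

The forecaster reasoned that the gain of a benzene ring and of a very stable small molecule should bring the transition state early. The forecaster judged C1-O11 to be weaker than C10-C3. It reasoned that negative character on the carbonyl oxygen should assist that stretch, so it expected C1-O11 to break first and C10-C3 to lag. It pictured one concerted passage through one transition state and no intermediate. The forecaster argued that the barrier should be lower than that of an ordinary retro cycloaddition.

The terms come next: barriers are counted from the minimum at the reactant end of the path; unless something else is named they are given in electronic energy, in the gas phase, at B3LYP-D3(BJ)/def2-SVP. The bond orders are of Wiberg's kind, in the IAO basis.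

Where do C10-C3 and C1-O11 stand near the start of the stretch? At 2% of the stretch of the path in which the bonds change the electronic energy at B3LYP-D3(BJ)/def2-SVP in the gas phase is 4.9 kcal/mol above the minimum at the reactant end of the path, with C10-C3 at 1.57 Å (bond order 0.87), C1-O11 at 1.59 Å (0.81).

How many stages does the path have? The blind forecast that the path would run in one stage holds: the path has a single stage.

Where does the transition state lie? The transition state comes at 36% of the stretch of the path in which the bonds change. The blind forecast that the transition state would be early does not hold: the two breaking bonds have made 40% of their change in bond order at the transition state, on average: by that measure (under 40% early, over 60% late) it is central; where it lies on the way, in per cent of the stretch, is another measure.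

Which of C1-O11 and C10-C3 moves sooner? C1-O11 is half changed at 36% of the stretch of the path in which the bonds change; C10-C3 is half changed at 49% of that stretch. The blind forecast that C1-O11 would change before C10-C3 along the path has the numbers leaning in its favour: they put C1-O11 ahead, though not by enough on every measure for a firm call.

How high is the crest? The calculation gives a barrier in electronic energy above the minimum at the reactant end of the path at ωB97M-V/def2-TZVP//B3LYP-D3(BJ)/def2-SVP in the gas phase that comes to 20.5 kcal/mol. Beside it stands a barrier in electronic energy above the minimum at the reactant end of the path at B3LYP-D3(BJ)/def2-SVP in the gas phase that comes to 15.2 kcal/mol. The blind forecast of 24.0 kcal/mol for the barrier in electronic energy above the minimum at the reactant end of the path at B3LYP-D3(BJ)/def2-SVP in the gas phase came out 8.8 kcal/mol too high.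

And past the crest, what is left of C10-C3 and C1-O11? At 98% of the stretch of the path in which the bonds change the electronic energy at B3LYP-D3(BJ)/def2-SVP in the gas phase is 20.4 kcal/mol below the minimum at the reactant end of the path, with C10-C3 at 2.41 Å (bond order 0.07), C1-O11 at 2.30 Å (0.03). At 98% of that stretch the path is not yet at its end: the energy there lies 33.2 kcal/mol above the minimum at the product end of the path. For the step as drawn, the calculation finds a reaction energy of -53.6 kcal/mol in electronic energy between the minima at the two ends of the path at B3LYP-D3(BJ)/def2-SVP in the gas phase.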